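Student: When the aminocyclopropane and acetylene react, what does each bond do on the way from reactants to product?

Tutor: Let us start with what the drawings show. The first molecule is `C[CH:2]1C[C:5]1(C#N)[NH2:7]`, a three-membered carbon ring. Its ring carbon C5 bears a cyano group and the amino nitrogen N7, and N7 holds the hydrogen H7. The neighbouring ring carbon C2 bears a methyl group. The remaining ring member is a methylene group, which stays bonded to both C2 and C5 throughout. The other molecule is `[CH:6]#[CH:3]`, two carbons, C3 and C6, joined by a triple bond, each with one hydrogen.

Now the product, `[H]/[N:7]=[C:5](/C#N)C[CH:2](C)[CH:3]=[CH2:6]`. The small ring is gone: C2-C5 breaks. C2 has a new neighbour: C2-C3 forms. H7 has changed its place: N7-H7 breaks and C6-H7 forms. In the drawing C5-N7 rises to a double bond, giving an imine that keeps the cyano group, and C3-C6 drops to a double bond, giving a vinyl group on C2. Follow the reacting atoms round, C2, C3, C6, H7, N7, C5, and you see that they close a ring of six atoms at the transition state.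

That leaves the questions the drawings cannot settle. Does all this happen in one go? Where on the path does the transition state lie? How far has each bond come there? How high is the climb?

Two conventions before any numbers: bond orders are Wiberg bond orders in the IAO basis and charges are IAO charges. Also, the level is B3LYP-D3(BJ)/def2-SVP in the gas phase and the energies are given in electronic energy, unless something else is named; a barrier is counted from the complex of the two partners.

As for the shape of the path, the path has a single stage. On the place of its top, the transition state lies at 50% of the stretch of the path in which the bonds change. Look at the molecule there, at the ring bond C2-C5 and at H7 between its two partners: 50% into the stretch of the path in which the bonds change, the electronic energy at B3LYP-D3(BJ)/def2-SVP in the gas phase stands at 45.0 kcal/mol above the complex of the two partners; C6-H7 is 1.55 Å long (bond order 0.28), C2-C3 is 2.28 Å long (0.38), N7-H7 is 1.15 Å long (0.62), C2-C5 is 2.10 Å long (0.35).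

How do the two breaking bonds compare at that point? In the calculation, C2-C5 is further along than N7-H7 at the transition state. And the two bonds to H7? Here N7-H7 and C6-H7 are about equally far along at the transition state. For the ring bond against the new bond to hydrogen, at the transition state, C6-H7 is less advanced than C2-C5. Overall, judged by how far the bond changes have come, the transition state is early.

The climb itself comes out as a 45.0 kcal/mol barrier in electronic energy above the complex of the two partners at B3LYP-D3(BJ)/def2-SVP in the gas phase. Energies recomputed on the same geometries yield a 57.2 kcal/mol barrier in electronic energy above the complex of the two partners at ωB97M-V/def2-TZVP//B3LYP-D3(BJ)/def2-SVP in the gas phase.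

What remains is the product end. Look at the distance between C2 and C3, and at how H7 sits relative to N7 and C6: 99% into the stretch of the path in which the bonds change, the electronic energy at B3LYP-D3(BJ)/def2-SVP in the gas phase stands at 9.5 kcal/mol below the complex of the two partners; C6-H7 is 1.09 Å long (bond order 0.91), C2-C3 is 1.80 Å long (0.92), N7-H7 is 1.96 Å long (0.03), C2-C5 is 2.28 Å long (0.04).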